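`C[Si](C)(C)C[C:8]([CH:5]=[CH2:3])=[N+:4]=[N-:2]`

Three groups meet at C8 in the starting material, and the drawing sets them side by side: `C[Si](C)(C)C[C:8]([CH:5]=[CH2:3])=[N+:4]=[N-:2]>>C[Si](C)(C)C[C:8]1=[CH:5][CH2:3][N:2]=[N:4]1`. As drawn, from left to right, this step is a 1,5-electrocyclisation of a vinyldiazo compound to a 3H-pyrazole.

On the left, C8 bears a trimethylsilylmethyl group, a vinyl group and the diazo unit, and it carries no hydrogen. The vinyl group runs from C8 through C5, which bears one hydrogen, to the terminal methylene carbon C3, which bears two. The diazo unit runs from C8 through N4 to N2, with a formal positive charge on N4 and a formal negative charge on N2. The five atoms C3, C5, C8, N4 and N2 form an open chain with C3 at one end and N2 at the other, and these two ends are the atoms that must meet. The silicon atom stands one carbon away from C8, joined to it through a methylene carbon, and this whole group appears unchanged on the right-hand side, with its three methyl groups as drawn.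

Between C3 and N2 a new bond forms: C3-N2 closes a five-membered ring of C3, C5, C8, N4 and N2. C3-C5 drops to a single bond, C5-C8 rises to a double bond, and C8-N4 drops to a single bond. The formal charges on N4 and N2 are gone from the product, where C3 now bears N2 and two hydrogens, and C8 bears the trimethylsilylmethyl group and N4 inside the new ring.

The geometries come from B3LYP-D3(BJ)/def2-SVP; the barriers, electronic energies in the gas phase, count from the reactant at its lowest located minimum. Between B3LYP-D3(BJ)/def2-SVP and ωB97M-V/def2-TZVP this step's barrier moves by -0.1 kcal/mol: from 23.2 kcal/mol to 23.1 kcal/mol. For that change the class's median is +0.5 kcal/mol over 54 steps computed alike; eight of ten lie between -0.5 kcal/mol and +1.0 kcal/mol; this step lies inside that span. Between B3LYP-D3(BJ)/def2-SVP and ωB97M-V/def2-TZVP the class's median move is small, +0.5 kcal/mol: on a next step of this class computed alike it is the allowance that counts: 1.0 kcal/mol around the barrier at B3LYP-D3(BJ)/def2-SVP with the median added, as in eight of ten or more of these steps. For this step the sum is 23.7 kcal/mol and the barrier at ωB97M-V/def2-TZVP 23.1 kcal/mol: 0.6 kcal/mol apart, within the allowance.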